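Start with what the drawing puts at the reacting atoms: `CO[C:6]1=[CH:2][C@@H:8]2[CH:7]=[CH:11][C@@:10]1(C)[C:5](=O)[O:4]2>>CO[c:6]1[c:10](C)[cH:11][cH:7][cH:8][cH:2]1.O=[C:5]=[O:4]`. The step drawn here, read from left to right, is a retro-Diels-Alder loss of carbon dioxide from the bicyclic adduct of a 2-pyrone and an alkyne.

Which groups do you see? C10 carries a methyl group, and C10 is one bridgehead of the reactant, `CO[C:6]1=[CH:2][C@@H:8]2[CH:7]=[CH:11][C@@:10]1(C)[C:5](=O)[O:4]2`. C8, the other bridgehead, carries a hydrogen. Next to C10 stands C6 with its methoxy group. C5 is a carbonyl carbon, and with O4 it forms the ester bridge from C10 to C8. Both bridgeheads belong to a six-membered carbon ring in which C6-C2 and C11-C7 are drawn double.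

What lies on the product side? Two molecules: `CO[c:6]1[c:10](C)[cH:11][cH:7][cH:8][cH:2]1`, a benzene ring with the methoxy group on C6 and the methyl group on C10, and `O=[C:5]=[O:4]`, carbon dioxide, built from C5, its carbonyl oxygen and O4. Which bonds are gone? C10-C5 breaks and C8-O4 breaks. Which bonds are new? No atom pair is joined that was apart in the reactant. What changes is bond order: O4-C5 rises to a double bond. C10-C11, C10-C6, C7-C8 and C8-C2 gain double-bond character, and C11-C7 and C6-C2 become bonds of the benzene ring.

The geometries, the harmonic frequencies and the energies all come from one level, B3LYP-D3(BJ)/def2-SVP in the gas phase; in this class one molecule becomes two; both reaction energies are taken between the separate, relaxed molecules of the two sides, the reactant side's energy being taken off the product side's; 298.15 K, every species an ideal gas at 1 atm. This step's reaction energy: -46.0 kcal/mol in electronic energy, -59.9 kcal/mol in free energy; the correction is -13.9 kcal/mol. One molecule ends as two, so vibration has turned into free motion: the entropy term alone comes to -12.9 kcal/mol; zero-point energy and thermal enthalpy make up the other -1.0 kcal/mol of the correction. Taking every class together, over 8,144 computed steps in which one molecule becomes two, none larger than 24 non-hydrogen atoms, the median correction is -15.1 kcal/mol, four in five from -17.1 kcal/mol to -13.3 kcal/mol; for a step whose class is not counted, that gives: electronic reaction energy less 15.1 kcal/mol, margin 2.0 kcal/mol. The margin is too narrow for some kinds of splitting, though, which take off about 18 kcal/mol. The 367 steps counted for this class have their median correction at -13.5 kcal/mol, and four in five of the corrections lie between -14.4 kcal/mol and -12.9 kcal/mol; this step lies inside that range. The class's rule gives a further step's reaction energy in free energy as its electronic reaction energy less 13.5 kcal/mol, give or take 0.9 kcal/mol, as far as that range reaches from the median; what the margin covers is the correction's spread, not the error of a reaction energy. For this step the coarser estimate is -61.1 kcal/mol, the computed value -59.9 kcal/mol: 1.2 kcal/mol away, inside the coarser rule's margin of 2.0 kcal/mol. The class's rule yields -46.0 kcal/mol less 13.5 kcal/mol, that is -59.5 kcal/mol, and leaves 0.4 kcal/mol to the computed -59.9 kcal/mol: inside the class's margin of 0.9 kcal/mol; of the two the class's rule lands nearer.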